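Study notes on one step: `COC(=O)[C:7](C(C)=O)=[N+:3]=[N-:4].CCOC[C:8]#[CH:2]>>CCOC[C:8]1=[CH:2][C@@:7](C(C)=O)(C(=O)OC)[N:3]=[N:4]1`.

The forecaster reasoned that the acetyl and ester groups on C7 would drain electron density from the diazo unit. It reasoned that this unit would be a poor nucleophile and a fairly good electrophile at C7. The alkyne was thought to be an unactivated partner with only its propargylic ether group. The forecaster expected the filled pi orbital of the alkyne to donate into the empty orbital of the diazo unit. C2 should be the more exposed end of the alkyne, and C7-C2 should develop furthest. N4-C8 was expected to trail it, with a weakly nucleophilic N4 meeting the more substituted C8. Modest reactivity was expected from a doubly stabilised diazo unit facing an unactivated alkyne. The forecaster argued that pyramidalising C7 would cost conjugation with both carbonyl groups. The forecaster judged the ring formation strongly exothermic, and it concluded that the transition state would be early. The forecaster guessed a figure for the barrier and a length for each forming bond, with C7-C2 the shorter.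

The step drawn here, read from left to right, is a 1,3-dipolar cycloaddition of a diazo compound to an alkyne.

Partner A is `COC(=O)[C:7](=[N+:3]=[N-:4])C(C)=O`, which bears N3, N4 and C7, and partner B is `[CH:2]#[C:8]COCC`, which bears C2 and C8.

Reading the drawing: two bonds form, C7-C2 and N4-C8, C2-C8 drops from a triple to a double bond, and C7-N3 drops to a single bond. The product `CCOCC1=C[C@@](C(C)=O)(C(=O)OC)N=N1` carries a ring of five atoms.

The path has a single stage, and its saddle point has a single imaginary frequency of 458i cm-1.

Geometry next, one forming bond at a time. The optimised structure has C7-C2 at 2.19 Å at the transition state, against C7-C2 at 1.49 Å at the product end of the path. The blind forecast of 2.25 Å for C7-C2 at the transition state proved 0.06 Å too long, which counts as a hit.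

Now the bond to nitrogen. The saddle point has N4-C8 at 2.16 Å, against N4-C8 at 1.43 Å at the product end of the path. The blind forecast of 2.50 Å for N4-C8 at the transition state proved 0.34 Å too long.

How far have the bonds come? By bond order is meant the Wiberg bond order in the IAO basis, by charge the IAO charge, at B3LYP-D3(BJ)/def2-SVP. The saddle point carries C7-C2 with a bond order of 0.32 at the transition state and N4-C8 with a bond order of 0.33. Beside them stand C7-N3 with a bond order of 1.18, C2-C8 with a bond order of 2.47 and N3-N4 with a bond order of 2.32. On average the two forming bonds stand at 31% of their change in bond order. On the position of the saddle point, the blind forecast that the transition state would be early holds: the saddle point is early.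

Energies last, so I need the convention written down. The setting, unless another is named: electronic energy, ωB97M-V/def2-TZVP//B3LYP-D3(BJ)/def2-SVP, the gas phase, with a barrier measured from the separated molecules. Between the two ends of the step lies a -39.7 kcal/mol reaction energy at ωB97M-V/def2-TZVP//B3LYP-D3(BJ)/def2-SVP in the gas phase, in electronic energy, between the separate, relaxed molecules of the two sides.

Next I split the climb into the cost of bending each partner and what the bent partners give back. The 24.6 kcal/mol of electronic energy to distort partner A, the 11.1 kcal/mol of electronic energy to distort partner B and the electronic interaction energy of -18.0 kcal/mol between them add up to the barrier of 17.7 kcal/mol in electronic energy above the separated molecules at B3LYP-D3(BJ)/def2-SVP in the gas phase.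

The final figure for the climb is a barrier of 22.5 kcal/mol at ωB97M-V/def2-TZVP//B3LYP-D3(BJ)/def2-SVP in the gas phase, in electronic energy, above the separated molecules. The blind forecast of 22.0 kcal/mol for the barrier in electronic energy above the separated molecules at ωB97M-V/def2-TZVP//B3LYP-D3(BJ)/def2-SVP in the gas phase proved 0.5 kcal/mol too low, which counts as a hit.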